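Which bonds must be made and broken in `CC(=O)O[C:7]([CH:3]=[CH2:5])=[CH2:9].Clc1ccccc1[CH:6]=[O:2]>>CC(=O)O[C:7]1=[CH:3][CH2:5][C@H:6](c2ccccc2Cl)[O:2][CH2:9]1`? Two bonds form: C5-C6 joins the terminal methylene carbon of the vinyl arm to the aldehyde carbon, and C9-O2 joins the other methylene end to the aldehyde oxygen. No bond breaks outright. C6-O2 drops to a single bond, C5-C3 drops to a single bond and C7-C9 drops to a single bond, while C3-C7 rises to a double bond. The atoms C3, C5, C6, O2, C9 and C7 then make up the six-membered ring of the product, with the ester oxygen on C7 and the chlorinated aryl ring on C6.

The step drawn here, read from left to right, is a hetero-Diels-Alder reaction of a diene with a heterodienophile.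

Where do the structures of this step come from? The saddle point and the minima on both sides were optimised at B3LYP-D3(BJ)/def2-SVP in gas phase. At the saddle point the reacting atoms form a ring of six atoms, and its shape is exo. Every other level named below is a single point on those structures.

That leaves three questions open. How high is the barrier at the level of the geometry? What is the reaction energy there? How far do both numbers differ at the other levels?

Here the level is B3LYP-D3(BJ)/def2-SVP in the gas phase, energies are told in electronic energy and a barrier is measured from the separated molecules, save where something else is named. For the climb to the saddle point, the calculation gives a barrier of 20.5 kcal/mol in electronic energy above the separated molecules at B3LYP-D3(BJ)/def2-SVP in the gas phase. Across the whole step it finds a reaction energy of -25.1 kcal/mol in electronic energy between the separate, relaxed molecules of the two sides at B3LYP-D3(BJ)/def2-SVP in the gas phase.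

What does the next level give? The climb now comes out as a barrier of 23.9 kcal/mol in electronic energy above the separated molecules at M06-2X/6-311+G(d,p)//B3LYP-D3(BJ)/def2-SVP in the gas phase. The whole step carries a reaction energy of -28.2 kcal/mol in electronic energy between the separate, relaxed molecules of the two sides at M06-2X/6-311+G(d,p)//B3LYP-D3(BJ)/def2-SVP in the gas phase. As for the shift in the climb, from B3LYP-D3(BJ)/def2-SVP to M06-2X/6-311+G(d,p)//B3LYP-D3(BJ)/def2-SVP the barrier, counted from the separated molecules, rises by 3.4 kcal/mol; both barriers are in electronic energy in the gas phase.

And at the remaining level? Here the step has a barrier of 25.5 kcal/mol in electronic energy above the separated molecules at ωB97X-D/6-311+G(d,p)//B3LYP-D3(BJ)/def2-SVP in the gas phase. From end to end the computed result is a reaction energy of -26.6 kcal/mol in electronic energy between the separate, relaxed molecules of the two sides at ωB97X-D/6-311+G(d,p)//B3LYP-D3(BJ)/def2-SVP in the gas phase. For the shift in the climb, from B3LYP-D3(BJ)/def2-SVP to ωB97X-D/6-311+G(d,p)//B3LYP-D3(BJ)/def2-SVP the barrier, counted from the separated molecules, rises by 5.0 kcal/mol; both barriers are in electronic energy in the gas phase.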